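I start with the drawing: `CC(=O)/[CH:2]=[N+:8](/C)[O-:7].c1cc([C:5]#[CH:6])co1>>CC(=O)[C@H:2]1[N:8](C)[O:7][C:5](c2ccoc2)=[CH:6]1`. An acetyl group and a hydrogen sit on C2. N8 carries a methyl group and O7. C5 carries a furan ring, and C6 carries a hydrogen. I commit to the bonds: C2-C6 forms and O7-C5 forms. A ring of five atoms closes. C2-N8 drops to a single bond, and C5-C6 drops from a triple to a double bond.

The step drawn here, read from left to right, is a 1,3-dipolar cycloaddition of a nitrone to an alkyne.

What height should I look for? The forecaster reasoned that the acetyl group would lower the empty orbital of the nitrone. It thought the furyl alkyne only mildly electron-rich, and it judged the orbital match moderate. It expected the acetyl group to give up some conjugation as C2 pyramidalized. It argued that an alkyne would be a reluctant partner, since its linear carbons would have to bend. The forecaster reasoned that two pi bonds would be traded for two sigma bonds, so the reaction should run downhill. It expected the lost conjugation between nitrone and acetyl group to temper that release.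

Now I need a number, and I fix the convention: unless something else is named, barriers are counted from the separated molecules and given in electronic energy, in the gas phase, at ωB97M-V/def2-TZVP//B3LYP-D3(BJ)/def2-SVP. The climb comes out as a barrier of 10.1 kcal/mol in electronic energy above the separated molecules at ωB97M-V/def2-TZVP//B3LYP-D3(BJ)/def2-SVP in the gas phase. On the height of the saddle point: the blind forecast of 15.5 kcal/mol for the barrier in electronic energy above the separated molecules at ωB97M-V/def2-TZVP//B3LYP-D3(BJ)/def2-SVP in the gas phase lies 5.4 kcal/mol over the calculated value.

I go on to the next kind of energy. Zero-point energy is the vibrational energy a molecule keeps even in its lowest state. With that term included, I have a barrier of 10.8 kcal/mol in electronic energy with zero-point energy above the separated molecules at ωB97M-V/def2-TZVP//B3LYP-D3(BJ)/def2-SVP in the gas phase. Next in line stands a barrier of 10.5 kcal/mol in enthalpy above the separated molecules at ωB97M-V/def2-TZVP//B3LYP-D3(BJ)/def2-SVP in the gas phase. Then comes the free energy, with a barrier of 23.6 kcal/mol in free energy (harmonic, 1 atm) above the separated molecules at ωB97M-V/def2-TZVP//B3LYP-D3(BJ)/def2-SVP in the gas phase. I treat the low modes next and get a barrier of 24.5 kcal/mol in free energy (low modes after Grimme, 1 atm) above the separated molecules at ωB97M-V/def2-TZVP//B3LYP-D3(BJ)/def2-SVP in the gas phase. Now the standard state: the calculation has a barrier of 21.7 kcal/mol in free energy (harmonic, 1 M) above the separated molecules at ωB97M-V/def2-TZVP//B3LYP-D3(BJ)/def2-SVP in the gas phase. With both changes made, I reach a barrier of 22.6 kcal/mol in free energy (low modes after Grimme, 1 M) above the separated molecules at ωB97M-V/def2-TZVP//B3LYP-D3(BJ)/def2-SVP in the gas phase.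

Where do I start the count? I try the other starting point and read a barrier of 17.0 kcal/mol in electronic energy above the complex of the two partners at ωB97M-V/def2-TZVP//B3LYP-D3(BJ)/def2-SVP in the gas phase. The same zero carries a barrier of 18.4 kcal/mol in free energy (low modes after Grimme, 1 atm) above the complex of the two partners at ωB97M-V/def2-TZVP//B3LYP-D3(BJ)/def2-SVP in the gas phase.

Now I turn to where the step leads. The path ends with a -44.8 kcal/mol reaction energy in electronic energy between the minima at the two ends of the path at ωB97M-V/def2-TZVP//B3LYP-D3(BJ)/def2-SVP in the gas phase. The geometry level gives a -38.9 kcal/mol reaction energy in electronic energy between the minima at the two ends of the path at B3LYP-D3(BJ)/def2-SVP in the gas phase. The separated molecules show a -51.7 kcal/mol reaction energy in electronic energy between the separate, relaxed molecules of the two sides at ωB97M-V/def2-TZVP//B3LYP-D3(BJ)/def2-SVP in the gas phase. The blind forecast of -38.0 kcal/mol for the reaction energy in electronic energy between the separate, relaxed molecules of the two sides at ωB97M-V/def2-TZVP//B3LYP-D3(BJ)/def2-SVP in the gas phase lies 13.7 kcal/mol over the calculated value.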